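`CO[c:5]1[cH:3][cH:4]o[cH:6]1.[CH2:7]=[O:9]`

I start with the bonds. C6-C7 forms. C4-O9 forms. Those are the two new bonds, and both join the same two molecules.

Who brings what? The ring partner is `CO[c:5]1[cH:3][cH:4]o[cH:6]1`, a five-membered ring holding one oxygen, with a methoxy group on C5. The small partner is `[CH2:7]=[O:9]`, one carbon and one oxygen joined by a double bond. C4 and C6 are the two ring carbons next to the ring oxygen. C7 goes to C6. O9 goes to C4.

What happens to the rest? C6-C5 drops to a single bond. C3-C4 drops to a single bond. C5-C3 rises to a double bond. C7-O9 drops to a single bond. I draw the result and get `CO[C:5]1=[CH:3][C@H:4]2O[C@@H:6]1[CH2:7][O:9]2`, a bicycle in which the old ring oxygen bridges C4 and C6. The methoxy group still stands on C5, now at the new double bond.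

Good. The step is fixed. Now the energies need a convention, and I state it once: the level is B3LYP-D3(BJ)/def2-SVP in the gas phase and the energies are given in electronic energy, unless something else is named; a barrier is counted from the separated molecules. The saddle point and the minima were optimised there. All other levels are single points on those structures.

What is open? How high is the barrier? By how much does the number differ when I change the level? I take the basis set change, then the other levels by name.

Same name of functional, other basis set: going from B3LYP-D3(BJ)/def2-SVP to B3LYP-D3(BJ)/def2-TZVP//B3LYP-D3(BJ)/def2-SVP, in electronic energy in the gas phase, raises the barrier, counted from the separated molecules, by 2.1 kcal/mol.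

Next level on my list: going from B3LYP-D3(BJ)/def2-SVP to PBE0-D3(BJ)/def2-SVP//B3LYP-D3(BJ)/def2-SVP, in electronic energy in the gas phase, lowers the barrier, counted from the separated molecules, by 3.9 kcal/mol.

Then the third one: going from B3LYP-D3(BJ)/def2-SVP to ωB97X-D/6-311+G(d,p)//B3LYP-D3(BJ)/def2-SVP, in electronic energy in the gas phase, raises the barrier, counted from the separated molecules, by 2.1 kcal/mol.

Now the barriers themselves, same order. For the starting point the computed value is a 14.6 kcal/mol barrier in electronic energy above the separated molecules at B3LYP-D3(BJ)/def2-SVP in the gas phase.

With the other basis set I note a 16.7 kcal/mol barrier in electronic energy above the separated molecules at B3LYP-D3(BJ)/def2-TZVP//B3LYP-D3(BJ)/def2-SVP in the gas phase.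

After that comes a 10.7 kcal/mol barrier in electronic energy above the separated molecules at PBE0-D3(BJ)/def2-SVP//B3LYP-D3(BJ)/def2-SVP in the gas phase.

The remaining entry is a 16.7 kcal/mol barrier in electronic energy above the separated molecules at ωB97X-D/6-311+G(d,p)//B3LYP-D3(BJ)/def2-SVP in the gas phase.

What about the reaction energy? Same order again. The optimisation level yields a reaction energy in electronic energy between the separate, relaxed molecules of the two sides at B3LYP-D3(BJ)/def2-SVP in the gas phase that comes to -3.7 kcal/mol.

The second level has a reaction energy in electronic energy between the separate, relaxed molecules of the two sides at B3LYP-D3(BJ)/def2-TZVP//B3LYP-D3(BJ)/def2-SVP in the gas phase that comes to -0.7 kcal/mol.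

For the third I write down a reaction energy in electronic energy between the separate, relaxed molecules of the two sides at PBE0-D3(BJ)/def2-SVP//B3LYP-D3(BJ)/def2-SVP in the gas phase that comes to -12.1 kcal/mol.

And the fourth single point returns a reaction energy in electronic energy between the separate, relaxed molecules of the two sides at ωB97X-D/6-311+G(d,p)//B3LYP-D3(BJ)/def2-SVP in the gas phase that comes to -6.4 kcal/mol.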